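Both paths start from the same two molecules, the azide `N#CC[N:6]=[N+:9]=[N-:1]` and the alkyne `[CH:4]#[C:7]C#N`. The azide is a chain of three nitrogens: N6 carries the cyanomethyl group, N9 stands in the middle with a formal positive charge, and N1 sits at the free end with a formal negative charge. The alkyne has two carbons joined by a triple bond: C7 carries the cyano group and C4 carries the hydrogen. In either case each end of the azide chain takes up one alkyne carbon. Two new bonds form, and either product holds a five-membered ring of three nitrogens and two carbons, with the cyanomethyl group on a ring nitrogen and the cyano group on a ring carbon.

The fork lies in which carbon goes to which nitrogen. On the substituted carbon at terminal nitrogen path, N6-C4 forms and N1-C7 forms: `N#CC[N:6]=[N+:9]=[N-:1].N#C[C:7]#[CH:4]>>N#CC[n:6]1[n:9][n:1][c:7](C#N)[cH:4]1`. The carbon with the cyano group ends up bonded to the terminal nitrogen of the old chain, and the product is `N#CC[n:6]1[cH:4][c:7](C#N)[n:1][n:9]1`. On the substituted carbon at substituted nitrogen path, N6-C7 forms and N1-C4 forms: `N#CC[N:6]=[N+:9]=[N-:1].N#C[C:7]#[CH:4]>>N#CC[n:6]1[n:9][n:1][cH:4][c:7]1C#N`. Here the ring carbon with the cyano group stands next to the ring nitrogen with the cyanomethyl group, and the product is `N#CCn1nncc1C#N`. How high is each path's transition state, and in what do the two differ?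

For what comes, the charges are IAO charges and the bond orders are of Wiberg's kind, in the IAO basis, at B3LYP-D3(BJ)/def2-SVP. How far have the two new bonds come at the saddle point of the substituted carbon at terminal nitrogen path? In the optimised structure, N1-C7 at the transition state of the substituted carbon at terminal nitrogen path, 2.35 Å, is longer than N6-C4, 2.06 Å.

What does the rival saddle point look like? Here N1-C4 at the transition state of the substituted carbon at substituted nitrogen path, 2.10 Å, is shorter than N6-C7, 2.21 Å.

How high are the two transition states? Unless something else is named, an energy here is an electronic energy at ωB97M-V/def2-TZVP on geometries from B3LYP-D3(BJ)/def2-SVP in the gas phase, and a barrier is counted from the separated molecules. In the calculation, from the substituted carbon at substituted nitrogen path to the substituted carbon at terminal nitrogen path the barrier in electronic energy above the separated molecules at ωB97M-V/def2-TZVP//B3LYP-D3(BJ)/def2-SVP in the gas phase goes up by 1.4 kcal/mol, from 17.2 kcal/mol to 18.6 kcal/mol. With both heights in place, the substituted carbon at substituted nitrogen path is favoured over the substituted carbon at terminal nitrogen path, of the paths computed.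

Where does each transition state stand on the way from the two molecules to the ring? The transition state is early in both paths.

Do the two new bonds of the substituted carbon at substituted nitrogen path differ in how far they have come? N1-C4 and N6-C7 are about equally far along at the transition state of the substituted carbon at substituted nitrogen path.

What of the atoms of the azide chain at the two saddle points? The nitrogen with the cyanomethyl group comes up now: the charge on N6 at the transition state of the substituted carbon at substituted nitrogen path, -0.19 e, and that at the transition state of the substituted carbon at terminal nitrogen path, -0.18 e, are about the same. At the other end of the chain, the charge on N1 at the transition state of the substituted carbon at terminal nitrogen path, -0.09 e, is more positive than that at the transition state of the substituted carbon at substituted nitrogen path, -0.12 e.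

What of the products? The two rings differ in the place of the cyano group. The reaction energy in electronic energy between the separate, relaxed molecules of the two sides at ωB97M-V/def2-TZVP//B3LYP-D3(BJ)/def2-SVP in the gas phase on the substituted carbon at terminal nitrogen path, -73.4 kcal/mol, is lower than that on the substituted carbon at substituted nitrogen path, -71.8 kcal/mol.

A second pair of barriers comes from the calculation that supplied the geometries: the barrier in electronic energy above the separated molecules at B3LYP-D3(BJ)/def2-SVP in the gas phase on the substituted carbon at terminal nitrogen path, 13.4 kcal/mol, is higher than that on the substituted carbon at substituted nitrogen path, 11.8 kcal/mol.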